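How high is the barrier of this step, and which of the numbers you have seen quoted deserves that name? OrbMol v2, a neural network potential, gave the numbers.

Let us begin with the drawing: `Cc1ccc2nc(Oc3ccc(C#N)cc3)c([CH:6]=[O:11])cc2c1.O=[C:10]([C@@H]1CCC[N:1]1[C:7]1=[CH:8]CCCC1)[OH:5]>>Cc1ccc2nc(Oc3ccc(C#N)cc3)c([C@H:6]([OH:11])[C@@H:8]3CCCC/[C:7]3=[N+:1]3/CCC[C@H]3[C:10](=O)[O-:5])cc2c1`. On the left, C6 is an aldehyde carbon, double-bonded to O11 and joined to a carbon of a fused ring system that holds a ring nitrogen. The neighbouring ring carbon carries an oxygen, and that oxygen links to a benzene ring with a cyano group. In the other molecule, C8 bears one hydrogen and is double-bonded to C7. C7 is joined to N1, the nitrogen of the proline ring, and that ring carries the acid group, with C10 bonded to O5 and H5 sitting on O5. Between the two sides, C6-C8 forms, O11-H5 forms and H5-O5 breaks. C7-C8 drops to a single bond, N1-C7 rises to a double bond and C6-O11 drops to a single bond. The product is drawn with a formal positive charge on N1 and a formal negative charge on O5.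

The drawing shows an addition of a proline enamine to an aldehyde.

From these structures one would expect C8 to attack C6 while the acid hands H5 to O11. The forecaster reasoned that the ring and the aryloxy group should activate the aldehyde. It thought that the two molecules would bind to each other well below the separated pair. It argued that the climb from that bound pair would exceed this gain, so the saddle point should lie above the separated molecules. For the overall energy, the forecaster reasoned that trading a carbonyl double bond for a carbon-carbon single bond should pay. It argued that a charge-separated product would be costly. It concluded that these effects would largely offset each other and that the product side should lie somewhat below the reactant side.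

Let us fix the terms of the energies: gas-phase electronic energy is meant, and barriers count from the separated molecules, unless said otherwise.

The saddle point comes out at a barrier of -4.0 kcal/mol in electronic energy above the separated molecules. Only one starting conformer was followed. The same saddle point carries a second number, a barrier of 8.5 kcal/mol in electronic energy above the complex of the two partners. The gap between the two is simple to state: counted from the complex of the two partners the barrier in electronic energy is 12.5 kcal/mol higher than counted from the separated molecules. A class correction from DFT has the saddle point lowered by three tenths of a kcal/mol.

The minus sign means that the saddle point lies below the separated molecules, which first bind to the complex.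

The blind forecast of 5.0 kcal/mol for the barrier in electronic energy above the separated molecules was 9.0 kcal/mol too high.

Now take the kind of energy. The treatment of low modes after Grimme gives each vibration an entropy between that of a harmonic oscillator and that of a free rotor, closer to the rotor the softer the vibration, while zero-point energy and enthalpy stay harmonic. Free energy (low modes after Grimme, 1 atm) in place of electronic energy raises the barrier, counted from the separated molecules, by 16.5 kcal/mol. The saddle point then stands at a barrier of 12.5 kcal/mol in free energy (Grimme, 1 atm) above the separated molecules. The other standard state gives a barrier of 10.6 kcal/mol in free energy (Grimme, 1 M) above the separated molecules. Free energy (low modes after Grimme, 1 M) in place of electronic energy raises the barrier, counted from the separated molecules, by 14.6 kcal/mol.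

Last, where does this step lead? The step has a -6.3 kcal/mol reaction energy in electronic energy between the minima at the two ends of the path. It also has a -18.7 kcal/mol reaction energy in electronic energy between the separate, relaxed molecules of the two sides. The blind forecast of -6.0 kcal/mol for the reaction energy in electronic energy between the separate, relaxed molecules of the two sides was 12.7 kcal/mol too high. The potential learned from ωB97M-V/def2-TZVPD.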